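The step as drawn: `C[C:9]#[N+:6][S-:7].C/[CH:2]=[N:8]/c1ccc([N+](=O)[O-])cc1>>C[C:9]1=[N:6][S:7][N:8](c2ccc([N+](=O)[O-])cc2)[C@@H:2]1C`. What stands on the reacting atoms? C9 carries a methyl group and is triply bonded to N6, and N6 carries S7, with a formal positive charge on N6 and a formal negative charge on S7. C2 carries a methyl group and a hydrogen and is double-bonded to N8, and N8 carries a benzene ring with a nitro group para to it. Two bonds form, C9-C2 and S7-N8. C2-N8 drops to a single bond, and C9-N6 is drawn triple on the left and double on the right. The product holds a five-membered ring. The step drawn here, read from left to right, is a 1,3-dipolar cycloaddition of a nitrile sulfide to an imine. This way round is one of two ways in which these two partners could add; calculation alone does not settle which way such partners take in an experiment.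

How high is the barrier of this step? A sceptic asks two things of any answer: which kind of energy is meant, and from which zero is it counted? One convention comes before any value: what follows is electronic energy at ωB97M-V/def2-TZVP on geometries from B3LYP-D3(BJ)/def2-SVP in the gas phase, with each barrier counted from the separated molecules, wherever nothing else is named. The step faces an 18.5 kcal/mol barrier at ωB97M-V/def2-TZVP//B3LYP-D3(BJ)/def2-SVP in the gas phase, in electronic energy, above the separated molecules.

Does the kind of energy matter? Zero-point energy is the first thing to test. The saddle point then has a 19.5 kcal/mol barrier at ωB97M-V/def2-TZVP//B3LYP-D3(BJ)/def2-SVP in the gas phase, in electronic energy with zero-point energy, above the separated molecules. At B3LYP-D3(BJ)/def2-SVP in the gas phase, electronic energy with zero-point energy in place of electronic energy moves the barrier, counted from the separated molecules, by 1.0 kcal/mol: the two values count as about the same.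

The enthalpy of activation is the heat content of the transition state minus that of the reactants, at constant pressure. The step has an 18.9 kcal/mol barrier at ωB97M-V/def2-TZVP//B3LYP-D3(BJ)/def2-SVP in the gas phase, in enthalpy, above the separated molecules. At B3LYP-D3(BJ)/def2-SVP in the gas phase, enthalpy in place of electronic energy moves the barrier, counted from the separated molecules, by 0.4 kcal/mol: the two values count as about the same.

And free energy? The step has a 31.2 kcal/mol barrier at ωB97M-V/def2-TZVP//B3LYP-D3(BJ)/def2-SVP in the gas phase, in free energy (harmonic, 1 atm), above the separated molecules. At B3LYP-D3(BJ)/def2-SVP in the gas phase, free energy (harmonic, 1 atm) in place of electronic energy raises the barrier, counted from the separated molecules, by 12.7 kcal/mol.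

What does the treatment of the low modes do? The saddle point has a 32.2 kcal/mol barrier at ωB97M-V/def2-TZVP//B3LYP-D3(BJ)/def2-SVP in the gas phase, in free energy (low modes after Grimme, 1 atm), above the separated molecules.

What remains to be checked is the standard state. The step has a 29.4 kcal/mol barrier at ωB97M-V/def2-TZVP//B3LYP-D3(BJ)/def2-SVP in the gas phase, in free energy (harmonic, 1 M), above the separated molecules. The companion value is a 30.3 kcal/mol barrier at ωB97M-V/def2-TZVP//B3LYP-D3(BJ)/def2-SVP in the gas phase, in free energy (low modes after Grimme, 1 M), above the separated molecules.

Now the zero itself. Must the count begin with the separated molecules? The two partners also form a complex, and that is a starting point of its own. From there the step has a 26.7 kcal/mol barrier at ωB97M-V/def2-TZVP//B3LYP-D3(BJ)/def2-SVP in the gas phase, in electronic energy, above the complex of the two partners. The free-energy value is a 29.5 kcal/mol barrier at ωB97M-V/def2-TZVP//B3LYP-D3(BJ)/def2-SVP in the gas phase, in free energy (harmonic, 1 atm), above the complex of the two partners.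

How far apart do the two zeros lie? Counted from the complex of the two partners the barrier in electronic energy at B3LYP-D3(BJ)/def2-SVP in the gas phase is 11.3 kcal/mol higher than counted from the separated molecules. The depth of the complex is no sharp number here: in a double-zeta basis close partners borrow each other's basis functions, and that lowers both the complex and the transition state by a few kcal/mol against the separated molecules.

Where does the step lead? The step has a reaction energy of -16.3 kcal/mol at B3LYP-D3(BJ)/def2-SVP in the gas phase, in electronic energy, between the minima at the two ends of the path. It also has a reaction energy of -25.0 kcal/mol at ωB97M-V/def2-TZVP//B3LYP-D3(BJ)/def2-SVP in the gas phase, in electronic energy, between the minima at the two ends of the path.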